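`C[C@@H]1[C@@H](C=O)[C@:5]2(c3cccc(C#N)c3)[N:2]=[N:9][C@H:1]1[N:8]=[N:6]2`

Two bonds have to break, C5-N6 and N8-C1, in `C[C@@H]1[C@@H](C=O)[C@:5]2(c3cccc(C#N)c3)[N:2]=[N:9][C@H:1]1[N:8]=[N:6]2>>C[C@@H]1[C@@H](C=O)[C:5](c2cccc(C#N)c2)=[N:2][N:9]=[CH:1]1.[N:8]#[N:6]`.

I read the left side. Three bridges join C5 and C1: the pair N2 and N9, the pair N6 and N8, and two carbons. The carbon next to C5 holds the aldehyde group. The carbon next to C1 holds the methyl group. C5 also carries a benzene ring with a cyano group.

Now the right side. C5-N2 rises to a double bond. C1-N9 rises to a double bond. N9-N2 drops to a single bond. N6-N8 rises to a triple bond, and that pair leaves as `N#N`. What stays behind is a six-membered ring holding C5, N2, N9 and C1.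

As drawn, from left to right, this step is a retro-Diels-Alder loss of dinitrogen from the bridged adduct of an azine and an alkene or allene.

I take the saddle point and the minima on both sides as optimised at B3LYP-D3(BJ)/def2-SVP. Every other level is a single point on those geometries. How high is the barrier at the geometry's own level? What does each other level do to that number? How much energy does the step give back?

For the energies, unless the sentence names something else, read every energy as electronic energy at B3LYP-D3(BJ)/def2-SVP in the gas phase and every barrier as measured from the reactant at its lowest located minimum.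

I want the shifts before any barrier. Three levels share one basis set, and I go through them one functional after another.

From B3LYP-D3(BJ)/def2-SVP to M06-2X/def2-TZVP//B3LYP-D3(BJ)/def2-SVP the barrier, counted from the reactant at its lowest located minimum, rises by 1.1 kcal/mol; both barriers are in electronic energy in the gas phase.

Next, from B3LYP-D3(BJ)/def2-SVP to PBE0-D3(BJ)/def2-TZVP//B3LYP-D3(BJ)/def2-SVP the barrier, counted from the reactant at its lowest located minimum, rises by 1.8 kcal/mol; both barriers are in electronic energy in the gas phase.

Third, from B3LYP-D3(BJ)/def2-SVP to ωB97X-D/def2-TZVP//B3LYP-D3(BJ)/def2-SVP the barrier, counted from the reactant at its lowest located minimum, rises by 2.6 kcal/mol; both barriers are in electronic energy in the gas phase.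

Two levels remain, with that last functional on other basis sets.

Here, from B3LYP-D3(BJ)/def2-SVP to ωB97X-D/def2-SVP//B3LYP-D3(BJ)/def2-SVP the barrier, counted from the reactant at its lowest located minimum, rises by 4.4 kcal/mol; both barriers are in electronic energy in the gas phase.

And from B3LYP-D3(BJ)/def2-SVP to ωB97X-D/6-311+G(d,p)//B3LYP-D3(BJ)/def2-SVP the barrier, counted from the reactant at its lowest located minimum, rises by 2.9 kcal/mol; both barriers are in electronic energy in the gas phase.

Now the barriers themselves, in the same order. My starting point is an 11.1 kcal/mol barrier in electronic energy above the reactant at its lowest located minimum at B3LYP-D3(BJ)/def2-SVP in the gas phase. The first single point gives a 12.2 kcal/mol barrier in electronic energy above the reactant at its lowest located minimum at M06-2X/def2-TZVP//B3LYP-D3(BJ)/def2-SVP in the gas phase. Next comes a 12.9 kcal/mol barrier in electronic energy above the reactant at its lowest located minimum at PBE0-D3(BJ)/def2-TZVP//B3LYP-D3(BJ)/def2-SVP in the gas phase. I write down a 13.7 kcal/mol barrier in electronic energy above the reactant at its lowest located minimum at ωB97X-D/def2-TZVP//B3LYP-D3(BJ)/def2-SVP in the gas phase. Then I have a 15.5 kcal/mol barrier in electronic energy above the reactant at its lowest located minimum at ωB97X-D/def2-SVP//B3LYP-D3(BJ)/def2-SVP in the gas phase. The calculation closes the series with a 14.0 kcal/mol barrier in electronic energy above the reactant at its lowest located minimum at ωB97X-D/6-311+G(d,p)//B3LYP-D3(BJ)/def2-SVP in the gas phase.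

That leaves the energy of the whole step. I keep the same order of levels. I begin with a reaction energy of -35.3 kcal/mol in electronic energy between the separate, relaxed molecules of the two sides at B3LYP-D3(BJ)/def2-SVP in the gas phase. Then I set down a reaction energy of -40.0 kcal/mol in electronic energy between the separate, relaxed molecules of the two sides at M06-2X/def2-TZVP//B3LYP-D3(BJ)/def2-SVP in the gas phase. Beside it stands a reaction energy of -30.7 kcal/mol in electronic energy between the separate, relaxed molecules of the two sides at PBE0-D3(BJ)/def2-TZVP//B3LYP-D3(BJ)/def2-SVP in the gas phase. The next entry is a reaction energy of -38.4 kcal/mol in electronic energy between the separate, relaxed molecules of the two sides at ωB97X-D/def2-TZVP//B3LYP-D3(BJ)/def2-SVP in the gas phase. I continue with a reaction energy of -33.5 kcal/mol in electronic energy between the separate, relaxed molecules of the two sides at ωB97X-D/def2-SVP//B3LYP-D3(BJ)/def2-SVP in the gas phase. I end on a reaction energy of -36.6 kcal/mol in electronic energy between the separate, relaxed molecules of the two sides at ωB97X-D/6-311+G(d,p)//B3LYP-D3(BJ)/def2-SVP in the gas phase.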